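Student: How high is the barrier for `[CH2:3]=[N+:2]=[N-:5].COc1ccc(C[C:7]#[CH:1])cc1>>COc1ccc(C[C:7]2=[CH:1][N:5]=[N:2][CH2:3]2)cc1`, and how near can a forecast from the structures alone come?

Tutor: Start with what the forecaster could see, and what not. It had the drawn structures and the list of bonds that change, and it had no number from the calculation. So read the drawing first. C3 is joined to N2, and N2 is joined to N5. C7 is triply bonded to C1. C7 also carries the methylene group that leads to the methoxy-substituted benzene ring, while C1 carries only hydrogen.

The step drawn here, read from left to right, is a 1,3-dipolar cycloaddition of a diazo compound to an alkyne.

Partner A is `[CH2:3]=[N+:2]=[N-:5]`, which bears N2, C3 and N5, and partner B is `[CH:1]#[C:7]Cc1ccc(OC)cc1`, which bears C1 and C7. On the right of the arrow, C3-C7 and N5-C1 are new bonds, so a five-membered ring closes through C3, N2, N5, C1 and C7. C3-N2 drops to a single bond, and C7-C1 is drawn double.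

Now the forecaster's reasoning. The forecaster reasoned that the methylene group on C7 would do little to the triple bond electronically. It reasoned that bringing the dipole carbon to the substituted carbon C7 would cost a little. Bringing two molecules together should also add to a free-energy barrier through lost translational and rotational entropy. From these costs the forecaster inferred a value for the barrier.

The forecaster reasoned that the carbon end of the dipole would be the more nucleophilic end, so C3-C7 should be the shorter of the two forming bonds. The forecaster assumed a strongly exothermic step, and that step should reach its transition state with the reactants still largely intact. Both forming bonds should therefore stay long, and the forecaster judged the transition state to be early.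

Now the calculation. The path has a single stage. Look at the geometry of its saddle point, where the optimised structure has C3-C7 at 2.23 Å at the transition state. The forecast of 2.25 Å for C3-C7 was 0.02 Å too long, which counts as a hit. The same structure has N5-C1 at 2.34 Å. The forecast of 2.40 Å for N5-C1 was 0.06 Å too long, which counts as a hit. For scale, the path ends with C3-C7 at 1.49 Å at the product end of the path and N5-C1 at 1.42 Å.

How far have the bonds come at the saddle point? By bond order is meant the Wiberg bond order in the IAO basis, at B3LYP-D3(BJ)/def2-SVP. Across the forming bonds the calculation finds a C3-C7 bond order of 0.31 at the transition state and an N5-C1 bond order of 0.26. The bonds within the partners show a C3-N2 bond order of 1.32, a C7-C1 bond order of 2.57 and an N2-N5 bond order of 2.30. C3-C7 has covered 31% of the way to its product bond order, and N5-C1 has covered 23% of the way to its product bond order. The two forming bonds have made 27% of their change in bond order on average. The two bonds are also compared directly, through a synchronicity of 0.86 at the transition state. The blind forecast that the transition state would be early holds: the transition state is early.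

What does reaching that geometry cost? What follows is free energy (low modes after Grimme, 1 M) at ωB97M-V/def2-TZVP on geometries from B3LYP-D3(BJ)/def2-SVP in the gas phase, with each barrier counted from the separated molecules, wherever nothing else is named. Begin with the price of bending each partner into its saddle-point shape: the electronic distortion energy of partner B at B3LYP-D3(BJ)/def2-SVP in the gas phase, 10.3 kcal/mol, is smaller than that of partner A, 17.1 kcal/mol. Against that bending stands an electronic interaction energy of -14.3 kcal/mol between the two distorted partners at the transition state at B3LYP-D3(BJ)/def2-SVP in the gas phase. As for the frontier orbitals of the two partners, the gap from the HOMO of partner B to the LUMO of partner A at B3LYP-D3(BJ)/def2-SVP, 4.6 eV, is smaller than the gap from the HOMO of partner A to the LUMO of partner B at B3LYP-D3(BJ)/def2-SVP, 5.8 eV. Between the two ends of the step the calculation places a -40.7 kcal/mol reaction energy at ωB97M-V/def2-TZVP//B3LYP-D3(BJ)/def2-SVP in the gas phase, in free energy (low modes after Grimme, 1 M), between the separate, relaxed molecules of the two sides.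

That leaves the climb itself. The first figure for it is a 13.0 kcal/mol barrier at B3LYP-D3(BJ)/def2-SVP in the gas phase, in electronic energy, above the separated molecules. The figure your question asks for is a 28.2 kcal/mol barrier at ωB97M-V/def2-TZVP//B3LYP-D3(BJ)/def2-SVP in the gas phase, in free energy (low modes after Grimme, 1 M), above the separated molecules. The blind forecast of 31.0 kcal/mol for the barrier in free energy (low modes after Grimme, 1 M) above the separated molecules at ωB97M-V/def2-TZVP//B3LYP-D3(BJ)/def2-SVP in the gas phase was 2.8 kcal/mol too high.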